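`C/[CH:9]=[CH:6]/[CH2:7][O:4]/[CH:8]=[CH:5]\C1CC1>>C[C@H:9]([CH:6]=[CH2:7])[C@H:5](C1CC1)[CH:8]=[O:4]`

`C/[CH:9]=[CH:6]/[CH2:7][O:4]/[CH:8]=[CH:5]\c1ccoc1>>C[C@H:9]([CH:6]=[CH2:7])[C@H:5](c1ccoc1)[CH:8]=[O:4]`

The pair shown is made of two reactions of a single class: from left to right as drawn, a Claisen-type [3,3]-sigmatropic rearrangement of an allyl vinyl or allyl aryl ether, sulfide or amine each time.

One group separates the two structures: the cyclopropyl member carries a cyclopropyl group on C5, and the 3-furyl member carries a 3-furyl group there. The cyclopropyl group is a ring of three carbons. The 3-furyl group is a ring of five atoms, one of them oxygen, joined to C5 through a ring carbon that is not bonded to that oxygen. On the left-hand side of each reaction stands an ether: O4 links the methylene carbon C7 to C8. C7 is attached to C6, C6 is double-bonded to C9, and C9 carries a methyl group. C8 is double-bonded to C5. On the right-hand side of each reaction stands an aldehyde with C8 as its carbonyl carbon and O4 as its oxygen, and C6 and C7 form a vinyl group at its far end. In both reactions, C5-C9 forms and O4-C7 breaks. C8-O4 rises to a double bond, and so does C7-C6. C5-C8 drops to a single bond, and so does C6-C9. On the left-hand side the changed group stands on C5, one end of the C5-C8 double bond. On the right-hand side it stands on that same atom, which now holds the new bond to C9.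

The structures of reactants and products were optimised once, at B3LYP-D3(BJ)/def2-SVP, and both levels use them; the four reaction energies are electronic energies, computed for the gas phase; one definition serves both members: right-hand side less left-hand side, taken between the reactant and the product, each at its lowest located minimum; a difference of 1.0 kcal/mol or less is too close to call; above that, the lower reaction energy is the more negative or less positive one.

At B3LYP-D3(BJ)/def2-SVP, -13.4 kcal/mol is computed as the reaction energy of the cyclopropyl member, -10.3 kcal/mol as that of the 3-furyl member; the two differ by 3.1 kcal/mol, with the cyclopropyl member the lower.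

At ωB97M-V/def2-TZVP the reaction energy of the cyclopropyl member is -15.5 kcal/mol and that of the 3-furyl member -13.4 kcal/mol; the difference comes to 2.1 kcal/mol, and the lower value belongs to the cyclopropyl member.

Run the 3-furyl member's reaction forwards and the cyclopropyl member's backwards, on paper: the energy of that exchange is the 3-furyl member's reaction energy less the cyclopropyl member's.

On going from B3LYP-D3(BJ)/def2-SVP to ωB97M-V/def2-TZVP the reaction energy of the cyclopropyl member shifts by -2.1 kcal/mol, the one of the 3-furyl member by -3.1 kcal/mol; the difference was +3.1 kcal/mol and becomes +2.1 kcal/mol: a change of 1.0 kcal/mol.

Within the class (1,459 counted pairs from 1,490 reactions), by size, reaction energies shift by 1.1 kcal/mol in the median and differences change by 0.7 kcal/mol; eight in ten differences change by no more than 1.5 kcal/mol; 1,071 pairs can be ranked at B3LYP-D3(BJ)/def2-SVP, and at ωB97M-V/def2-TZVP the ranking is unchanged in 929, reversed in 1 and lost, as too close, in 141; this pair is part of that count.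

For a pair of the class that was not counted, carry the difference at B3LYP-D3(BJ)/def2-SVP over unchanged; eight times out of ten the difference at ωB97M-V/def2-TZVP lies within 1.5 kcal/mol of that; of the 1,071 ranked pairs the ranking survives in 929; for a single reaction energy the median shift is 1.1 kcal/mol, above the difference's 0.7 kcal/mol yet under two times that; the counts compare one setting with the other and give no verdict on either level.

This pair's own difference changes by 1.0 kcal/mol between the two settings, within the rule's 1.5 kcal/mol; and the cyclopropyl member keeps the lower reaction energy from B3LYP-D3(BJ)/def2-SVP to ωB97M-V/def2-TZVP.

How often such an estimate holds was counted on some computed cases of the class; for further cases it may hold less often.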